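`C[C:3](O)=[O:8].C[CH:7]=[CH2:9]`

Two bonds form in this reaction, C3-C9 and O8-C7, and the drawings show no bond that breaks outright. Which other reactions change the same bonds, and what can they tell a chemist about this one before a single number for it is in hand?

Start with the structures. The acid `C[C:3](=[O:8])O` brings its carbon-oxygen double bond, C3 and O8; with labels it reads `C[C:3](O)=[O:8]`. Propene, `[CH2:9]=[CH:7]C`, brings its double bond, C7 and C9, as `C[CH:7]=[CH2:9]`. C7 is the inner carbon that carries the methyl group, and C9 is the methylene end. C3-C9 forms and O8-C7 forms. C3-O8 drops to a single bond, and C7-C9 drops to a single bond as well. The product `C[CH:7]1[CH2:9][C:3](C)(O)[O:8]1` is a ring of four atoms, one oxygen and three carbons, with the hydroxyl group and a methyl group left on C3. At the transition state the reacting atoms form a ring of four atoms too.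

Now the relatives.

What makes these reactions one class: C3-C9 and O8-C7 form, and C7-C9 and C3-O8 change their bond order; two reactant molecules; the RGD1 data set, computed anew at B3LYP-D3(BJ)/def2-SVP. Nothing else is shared by rule.

The numbers of the class are counted over 40 of the reactions of this class from the RGD1 data set that we have computed anew, each with a path of our own that joins its two ends.

How close do the partners come at these saddle points? For the carbon-carbon contact the collection shows a median C3-C9 length of 1.84 Å at the transition states of the class, framed by a 10th-percentile C3-C9 length of 1.68 Å and a 90th-percentile C3-C9 length of 2.07 Å. For the oxygen-carbon contact there is a 10th-percentile O8-C7 length of 1.93 Å. What do these relatives say for the case at hand? On the carbon side, the class card's estimate of 1.83 Å for C3-C9 at the transition state, made without this reaction, came out 0.17 Å too short. On the oxygen side, the class card's estimate of 2.14 Å for O8-C7 at the transition state, made without this reaction, came out 0.16 Å too long. The optimised saddle point of this reaction itself has 2.00 Å for C3-C9 and 1.98 Å for O8-C7 at the transition state. As to its place along the path, the saddle point is early.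

Only now the energies, and a word on conventions must go in front: unless something else is named, an energy here is an electronic energy at ωB97M-V/def2-TZVP on geometries from B3LYP-D3(BJ)/def2-SVP in the gas phase, and a barrier is counted from the complex of the two partners. How high is the climb among the relatives? The anchor is a median barrier of the class of 58.0 kcal/mol in electronic energy above the complex of the two partners. What does that give for the acid and propene when their own result is kept out of the count? Here the class card's estimate of 57.3 kcal/mol for the barrier in electronic energy above the complex of the two partners at ωB97M-V/def2-TZVP//B3LYP-D3(BJ)/def2-SVP in the gas phase, made without this reaction, came out 4.1 kcal/mol too low. How good is such a borrowed number across the collection? The test of leaving members out gives a mean absolute error of 12.3 kcal/mol for the card's own estimate of the barrier in electronic energy (the median of the other members), each member left out in turn, and for 5% of the members the left-out estimate lies within two kcal/mol of the calculated barrier. For this reaction itself the calculation finds a barrier of 61.4 kcal/mol in electronic energy above the complex of the two partners at ωB97M-V/def2-TZVP//B3LYP-D3(BJ)/def2-SVP in the gas phase. And where does the four-membered product end up against the starting pair? The path closes with a reaction energy of 7.9 kcal/mol in electronic energy between the minima at the two ends of the path at ωB97M-V/def2-TZVP//B3LYP-D3(BJ)/def2-SVP in the gas phase.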